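Both reactions start from the same molecule, `[O-:8][N+:3]#[C:5]c1cccc(F)c1`, in which C5 carries the fluorinated benzene ring and is joined to N3, which in turn carries O8. Its partner is a terminal alkyne in each case. In the one member this is `[CH:9]#[C:1]OCC`, with an ethoxy group on C1; in the other it is `[CH:9]#[C:1]C(F)(F)F`, with a trifluoromethyl group on the same carbon. C9 bears only hydrogen in both. For the ethoxy member the reaction as drawn is `Fc1cccc([C:5]#[N+:3][O-:8])c1.CCO[C:1]#[CH:9]>>CCO[c:1]1[c:5](-c2cccc(F)c2)[n:3][o:8][cH:9]1`. Two bonds form, C5-C1 and O8-C9. The product is a five-membered ring. The group that varies sits directly on an atom that gains a bond, and C9 is the next atom along.

From these structures alone, the forecaster reasoned that the ethoxy group would push electron density onto C9 and would leave C1 relatively poor in electrons. The forecaster argued that joining C5 to C1 and O8 to C9 would be a mismatch for such an alkyne and should raise the barrier. The forecaster thought the trifluoromethyl group would lower the alkyne orbitals and would speed the reaction overall. Its weaker polarization of the triple bond should carry a smaller penalty for this bonding pattern, and the group should stabilize negative character developing near C1. The forecaster concluded that the trifluoromethyl member would have the lower barrier by a gap it could name.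

Here the level is ωB97M-V/def2-TZVP//B3LYP-D3(BJ)/def2-SVP in the gas phase, energies are told in electronic energy and a barrier is measured from the separated molecules, save where something else is named. Regarding the direction of the difference, the blind forecast that the trifluoromethyl member would have the lower barrier holds: the barrier in electronic energy above the separated molecules at ωB97M-V/def2-TZVP//B3LYP-D3(BJ)/def2-SVP in the gas phase for the trifluoromethyl member, 11.0 kcal/mol, is lower than that for the ethoxy member, 16.0 kcal/mol. The blind forecast of 3.0 kcal/mol for the gap by which the trifluoromethyl member would lie below the other, both barriers taken in electronic energy above the separated molecules at ωB97M-V/def2-TZVP//B3LYP-D3(BJ)/def2-SVP in the gas phase, came out 2.0 kcal/mol too small, which counts as a hit. Stated from one member to the other, the barrier in electronic energy above the separated molecules at ωB97M-V/def2-TZVP//B3LYP-D3(BJ)/def2-SVP in the gas phase of the ethoxy member lies 5.0 kcal/mol above that of the trifluoromethyl member.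

Next come the transition states. The new bond that ends on the substituted carbon is C5-C1. C5-C1 at the transition state of the ethoxy member, 2.24 Å, is shorter than that bond at the transition state of the trifluoromethyl member, 2.28 Å. The other new bond, O8-C9, ends on the terminal carbon. O8-C9 at the transition state of the ethoxy member, 2.32 Å, is longer than that bond at the transition state of the trifluoromethyl member, 2.20 Å.

How far have these bonds come? Bond orders are Wiberg bond orders in the IAO basis, at B3LYP-D3(BJ)/def2-SVP. In the calculation, at the transition state of the trifluoromethyl member, O8-C9 and C5-C1 are about equally far along. The two members are about the same in the share of its change in bond order that C5-C1 has made and the share of its change in bond order that O8-C9 has made, all at the transition state. As for the position along the path, the transition state is early in both members.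

At the end of the step, the reaction energy in electronic energy between the separate, relaxed molecules of the two sides at ωB97M-V/def2-TZVP//B3LYP-D3(BJ)/def2-SVP in the gas phase for the trifluoromethyl member, -88.8 kcal/mol, and that for the ethoxy member, -87.9 kcal/mol, are about the same. For the same pair, the barrier in electronic energy above the separated molecules at B3LYP-D3(BJ)/def2-SVP in the gas phase for the trifluoromethyl member, 7.2 kcal/mol, is lower than that for the ethoxy member, 11.2 kcal/mol.

Which of the two distances at the transition state goes with the barrier in this pair?

In this pair the lower barrier in electronic energy above the separated molecules at ωB97M-V/def2-TZVP//B3LYP-D3(BJ)/def2-SVP in the gas phase goes with the shorter O8-C9 distance at the transition state.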